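`N[C:5](=O)[CH2:3][C:2](=O)[O:6]O`

What sits on the atoms that react? C5 carries an amino group and a carbonyl oxygen, and its third neighbour is the methylene carbon C3. C2, the other neighbour of C3, carries a second carbonyl oxygen and the peroxy oxygen O6, and O6 in turn holds a hydroxy group. So the methylene group stands between two carbonyl carbons. That much is connectivity, and connectivity is all that can be trusted without a calculation.

The reaction as drawn is `N[C:5](=O)[CH2:3][C:2](=O)[O:6]O>>O=[C:2]=[CH2:3].N[C:5](=O)[O:6]O`. What does that demand of the bonds? C5-O6 forms, C3-C5 breaks, C2-O6 breaks, and C3-C2 rises to a double bond. The oxygen O6 keeps its hydroxy group and moves from C2 to C5, while C2 and C3 leave as ketene with the one oxygen that remains on C2. The four atoms C5, C3, C2 and O6 make up the ring of the transition state.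

None of this says how hard the step is or in what sequence the atoms move. What would a reader of the drawing alone make of it? The forecaster reasoned that O6 would attack the electrophilic carbon C5. The forecaster argued that the ring of four atoms and the ketene fragment would both add to the barrier. The forecaster expected the approach of O6 to C5 to come before anything else, with a tetrahedral arrangement building up at C5. Only then should C3-C5 lengthen and break in concert with the release of O6 from C2. The transition state should sit centrally between these two events. The forecaster concluded that the path would run in two stages through it, addition and then fragmentation.

A sceptic asks what each of these claims needs. The height needs an energy. The sequence needs the bonds followed along the path, because a claim about sequence is worth nothing until then. The position needs the energy maximum set among the bond changes. And on what footing do the numbers stand? The level is B3LYP-D3(BJ)/def2-SVP in the gas phase and the energies are given in electronic energy, unless something else is named; a barrier is counted from the minimum at the reactant end of the path. Bond orders are Wiberg bond orders in the IAO basis.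

The three labelled bonds are the ones to watch. How far have they got on the climb? 50% into the stretch of the path in which the bonds change, the electronic energy at B3LYP-D3(BJ)/def2-SVP in the gas phase stands at 67.5 kcal/mol above the minimum at the reactant end of the path; C5-O6 is 1.81 Å long (bond order 0.37), C3-C5 is 1.67 Å long (0.77), C2-O6 is 1.95 Å long (0.42).

Do those bonds move as one, or does one of them keep its own schedule? Along the path C5-O6 lags behind C2-O6, and along the path C3-C5 lags behind C2-O6. So the guesses that O6 would add to C5 before anything else, and that C2-O6 would break only later, together with C3-C5, do not hold. What of the remaining pair? The blind forecast that C5-O6 would change before C3-C5 along the path has the numbers leaning in its favour: they put C5-O6 ahead of C3-C5, though not by enough on every measure for a firm call.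

How high does the energy go, and where is the summit? The transition state lies at 65% of the stretch of the path in which the bonds change. Its height comes out as a barrier in electronic energy above the minimum at the reactant end of the path at B3LYP-D3(BJ)/def2-SVP in the gas phase that comes to 73.7 kcal/mol. Beside it stands a barrier in electronic energy above the minimum at the reactant end of the path at ωB97M-V/def2-TZVP//B3LYP-D3(BJ)/def2-SVP in the gas phase that comes to 72.6 kcal/mol. The blind forecast of 45.0 kcal/mol for the barrier in electronic energy above the minimum at the reactant end of the path at B3LYP-D3(BJ)/def2-SVP in the gas phase was 28.7 kcal/mol too low.

And the place of the summit among the bond changes? The blind forecast that the transition state would be central holds: judged by how far the bond changes have come, the transition state is central. As for the profile of the path, the forecast that the path would run in two stages does not hold: the path runs in one stage.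

What has to be checked past the summit? The same three bonds need a second look, since a path can be judged only by following it onward. 76% into the stretch of the path in which the bonds change, the electronic energy at B3LYP-D3(BJ)/def2-SVP in the gas phase stands at 69.9 kcal/mol above the minimum at the reactant end of the path; C5-O6 is 1.55 Å long (bond order 0.73), C3-C5 is 1.96 Å long (0.37), C2-O6 is 2.23 Å long (0.12). The point at 76% of that stretch is not the path's end: its energy stands 43.2 kcal/mol above the minimum at the product end of the path. The whole step carries a reaction energy in electronic energy between the minima at the two ends of the path at B3LYP-D3(BJ)/def2-SVP in the gas phase that comes to 26.7 kcal/mol.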